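The question is which bonds are new and which are gone in the step `c1cc[c:4]([O:5][C:3](C2CCCC2)=[S:7])cc1>>c1cc[c:4]([S:7][C:3](C2CCCC2)=[O:5])cc1`, and what sits at its reacting atoms. As drawn, from left to right, this step is a 1,3 shift of an aryl group from oxygen to sulfur in O-aryl thiono compounds. In the reactant, C4 is a ring carbon of a phenyl group, flanked by two ring carbons that each carry hydrogen, and its one substituent is O5. O5 has two neighbours, C4 and C3, and links the phenyl group to the thiocarbonyl carbon. C3 bears O5, a double bond to S7 and a cyclopentyl group, attached through a ring carbon that carries one hydrogen. S7 is terminal, with C3 as its one neighbour. The reactant is a thionoester, with the phenyl group on its single-bonded oxygen. The product is a thioester, with a carbonyl group at C3 and the phenyl group on sulfur. The phenyl ring has six carbons and the cyclopentyl ring five. Between the two sides, C4 passes from O5 to S7. The new bond C4-S7 forms, and C4-O5 breaks. O5-C3 rises to a double bond, and C3-S7 drops to a single bond. O5 ends up terminal, while S7 has two neighbours, C3 and C4. One set of geometries, optimised at B3LYP-D3(BJ)/def2-SVP, serves both levels; a reaction energy is the difference between the reactant and the product, each at its lowest located minimum; all energies are electronic energies in the gas phase. This step's reaction energy is -10.8 kcal/mol at B3LYP-D3(BJ)/def2-SVP and -13.5 kcal/mol at B3LYP-D3(BJ)/def2-TZVP; the shift is -2.7 kcal/mol. In this class, with 253 steps counted, the shift has its median at -2.4 kcal/mol; -2.9 kcal/mol to -2.2 kcal/mol holds eight of ten; this step is among those counted and lies inside that span. Given a further step of the class, the estimate of the reaction energy at B3LYP-D3(BJ)/def2-TZVP is the value at B3LYP-D3(BJ)/def2-SVP less 2.4 kcal/mol, usually to within 0.5 kcal/mol, that span's farthest reach from its median; such a margin covers the move from one level to the other and says nothing of the error left at the second. On this step: -10.8 kcal/mol less 2.4 kcal/mol gives -13.2 kcal/mol, against -13.5 kcal/mol at B3LYP-D3(BJ)/def2-TZVP; the two values lie 0.3 kcal/mol apart, inside the margin; without the median shift the two values lie 2.7 kcal/mol apart.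

How often such an estimate holds was counted on some computed cases of the class; for further cases it may hold less often.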